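`CC(C)(C)/[CH:5]=[CH:6]/[CH2:7][SiH:3](C)C`

Look at what stays the same in both reactions. A dimethylsilyl group, with Si3 as its silicon, sits on C7, and C7 is one end of a chain of three carbons, C7, C6 and C5, with a double bond between C6 and C5. In both reactions the silicon travels from one end of that chain to the other: Si3-C5 forms, Si3-C7 breaks, C7-C6 rises to a double bond and C6-C5 drops to a single bond. You can read the whole change off the labelled tert-butyl member: `CC(C)(C)/[CH:5]=[CH:6]/[CH2:7][SiH:3](C)C>>CC(C)(C)[C@H:5]([SiH:3](C)C)[CH:6]=[CH2:7]`. The 3-fluorophenyl member does the same on its own chain: `C[SiH:3](C)[CH2:7]/[CH:6]=[CH:5]/c1cccc(F)c1>>C[SiH:3](C)[C@H:5](c1cccc(F)c1)[CH:6]=[CH2:7]`.

What is different, then? One group, the one on C5. The tert-butyl member carries a tert-butyl group there, and the 3-fluorophenyl member carries a 3-fluorophenyl ring. Nothing else in the two molecules differs. Now notice where that puts the change. C5 is the atom that gains the new bond to silicon, and the group stands directly on that reacting atom, at the end of the chain opposite the silicon.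

Several questions are open. What does the swap do to the barrier? What happens at the transition state to the bond forming at C5, and to the bond breaking at C7? And what happens on C7 itself?

Start with the barrier. For all the energies that come, energies are given in electronic energy at ωB97M-V/def2-TZVP//B3LYP-D3(BJ)/def2-SVP in the gas phase, unless something else is named, and a barrier is counted from the reactant at its lowest located minimum. Compare the two members: from the tert-butyl member to the 3-fluorophenyl member the barrier in electronic energy above the reactant at its lowest located minimum at ωB97M-V/def2-TZVP//B3LYP-D3(BJ)/def2-SVP in the gas phase goes down by 2.3 kcal/mol, from 49.9 kcal/mol to 47.6 kcal/mol. Now set a second pair of numbers beside these, and judge for yourself how far the effect hangs on the level: the barrier in electronic energy above the reactant at its lowest located minimum at B3LYP-D3(BJ)/def2-SVP in the gas phase for the tert-butyl member, 52.1 kcal/mol, is higher than that for the 3-fluorophenyl member, 47.9 kcal/mol.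

Next, open up each transition state. For what you meet there, the bond orders are of Wiberg's kind, in the IAO basis and the charges are IAO charges, at B3LYP-D3(BJ)/def2-SVP. The bond to ask about now is Si3-C5, at the carbon that carries the group. How does it stand against Si3-C7, the bond at the other end of the chain? At the transition state of the tert-butyl member, Si3-C5 is less advanced than Si3-C7, and at the transition state of the 3-fluorophenyl member, Si3-C5 is less advanced than Si3-C7.

Where on the path does the saddle point lie? The transition state is central in both members. Put the two members side by side on the reacting atoms, and you find this: the two members are about the same in the mean share of their change in bond order that the two forming and breaking bonds have made, the charge on Si3 and the charge on C5, all at the transition state.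

Spend your attention on what differs. How evenly do the two bonds change? The synchronicity at the transition state of the tert-butyl member, 0.56, is larger than that at the transition state of the 3-fluorophenyl member, 0.48. And where does the step end? The reaction energy in electronic energy between the separate, relaxed molecules of the two sides at ωB97M-V/def2-TZVP//B3LYP-D3(BJ)/def2-SVP in the gas phase for the tert-butyl member, 4.0 kcal/mol, and that for the 3-fluorophenyl member, 3.7 kcal/mol, are about the same.

One atom remains: C7, the carbon that gives up the silicon. The charge on C7 at the transition state of the tert-butyl member, -0.49 e, is more negative than that at the transition state of the 3-fluorophenyl member, -0.42 e.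

Does the charge on C7 at the transition state go along with the barrier?

In this pair the lower barrier in electronic energy above the reactant at its lowest located minimum at ωB97M-V/def2-TZVP//B3LYP-D3(BJ)/def2-SVP in the gas phase goes with the less negative charge on C7 at the transition state.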